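Two structures stand on the page: `C[Se@@:9](=[O:8])[C@H:6]1CC[CH2:3]1>>C[Se:9][OH:8].C1C[CH:3]=[CH:6]1`.

At first sight the forecaster thought of one cyclic motion, in which O8 would take H3 from C3 as C6-Se9 broke.

The step drawn here, read from left to right, is a selenoxide syn elimination.

What do the structures themselves show? A methyl group and O8 are both attached to Se9, and Se9 is attached to C6. C6 and C3 are neighbours in a four-membered carbon ring, and H3 stands on C3. On the right of the arrow, the former H3 stands on O8 and the selenium has left the ring. C3-C6 rises to a double bond, Se9-O8 drops to a single bond, and the ring keeps its four members.

How high should the barrier be? The forecaster reasoned that the strongly polarised selenium-oxygen unit should make the step easy. It argued that the oxygen should be basic and the carbon-selenium bond long and weak. The four-membered ring should hold a hydrogen on C3 nearly eclipsed with the selenium on C6. The forecaster concluded that no conformational penalty should be paid. The forecaster expected a price on the other side, as a double bond would enter a four-membered ring. That price should raise the barrier somewhat. The forecaster judged these two pulls together and named one figure for the barrier.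

How far should the bonds stretch on the way up? The forecaster expected the hydrogen to be caught in mid-transfer, with H3-C3 clearly stretched. It reasoned that C6-Se9 would also have lengthened, and that the double bond between the ring carbons would be partly formed.

Where on the path should the transition state lie? The forecaster judged that bond breaking and bond forming would be partial and comparably advanced. It reasoned that neither product would yet be recognisable. It concluded that the transition state would be central.

The energies can now settle the first question. The level is ωB97M-V/def2-TZVP//B3LYP-D3(BJ)/def2-SVP in the gas phase and the energies are given in electronic energy, unless something else is named; a barrier is counted from the minimum at the reactant end of the path. The balance between the two ends comes to a reaction energy of 2.3 kcal/mol in electronic energy between the minima at the two ends of the path at ωB97M-V/def2-TZVP//B3LYP-D3(BJ)/def2-SVP in the gas phase. For the climb itself the calculation gives a barrier of 29.0 kcal/mol in electronic energy above the minimum at the reactant end of the path at ωB97M-V/def2-TZVP//B3LYP-D3(BJ)/def2-SVP in the gas phase. The blind forecast of 24.0 kcal/mol for the barrier in electronic energy above the minimum at the reactant end of the path at ωB97M-V/def2-TZVP//B3LYP-D3(BJ)/def2-SVP in the gas phase came out 5.0 kcal/mol too low.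

Next come the lengths, starting with the bond that the hydrogen leaves. The computed path shows H3-C3 measuring 1.10 Å at the reactant end of the path and H3-C3 measuring 1.34 Å at the transition state. The forecast of 1.35 Å for H3-C3 came out 0.01 Å too long, which counts as a hit.

The selenium end of the molecule is the next place to look. Here the path runs through C6-Se9 measuring 1.99 Å at the reactant end of the path and C6-Se9 measuring 2.48 Å at the transition state. For the carbon-selenium bond, the forecast of 2.35 Å for C6-Se9 came out 0.13 Å too short, which counts as a hit. On the oxygen side the calculation has H3-O8 measuring 1.27 Å and H3-O8 measuring 0.98 Å at the product end of the path.

What remains is the place of the saddle point on the path. By bond order is meant the Wiberg bond order in the IAO basis, by charge the IAO charge, at B3LYP-D3(BJ)/def2-SVP. The optimised structure has an H3-O8 bond order of 0.42 at the transition state, an H3-C3 bond order of 0.47 and a C6-Se9 bond order of 0.43. Between the two ring carbons it has a C3-C6 bond order of 1.33. Counted from end to end, H3-O8 has made 50% of its change in bond order, H3-C3 has made 52% of its change in bond order, and C6-Se9 has made 49% of its change in bond order. On average the three forming and breaking bonds stand at 50% of their change in bond order.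

Does the hydrogen leave C3 and reach O8 in one motion? At the transition state, H3-C3 and H3-O8 are about equally far along, and along the path H3-C3 and H3-O8 change together. Over the whole step, along the path the bonds change in one stage. The blind forecast that the transition state would be central holds: this is a central transition state.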